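`C[C:8](C)=[CH2:5].[H]/N=[C:7](\C)[O:4]C`

Start with the groups. C8 bears two methyl groups and C5 is the bare methylene end of the carbon-carbon double bond in isobutene. C7, in methyl acetimidate, bears a methyl group, an imine nitrogen with its hydrogen, and O4, and O4 carries a methyl group of its own. Neither molecule has a ring or a formal charge as drawn. The step as drawn: `C[C:8](C)=[CH2:5].[H]/N=[C:7](\C)[O:4]C>>[H]/N=[C:7](\C)[C:8](C)(C)[CH2:5][O:4]C`.

Sorted by what happens to the bonds, this step stands with steps that start from two molecules, from a public data set, recomputed alike, in which likewise a carbon-carbon bond forms, a carbon-oxygen bond forms, a carbon-oxygen bond breaks and a carbon-carbon double bond becomes a single bond. Of a structure only the changing bonds, and which of them have an atom in common, decide on membership; 10 non-hydrogen atoms is the largest member's size.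

Two molecules, and they meet at two pairs of atoms: C7 with C8, and O4 with C5. C7-C8 forms, O4-C5 forms, C7-O4 breaks, and C8-C5 drops to a single bond. At the saddle point the reacting atoms C7, C8, C5 and O4 make up a ring of four atoms. What is new in the product: C7 bears C8 where O4 stood, C8 is a quaternary carbon bearing two methyl groups, C7 and C5, and C5 is a methylene carrying the methoxy oxygen O4.

Geometries from B3LYP-D3(BJ)/def2-SVP; on them electronic energies in the gas phase, barriers from the separated molecules. -1.8 kcal/mol: by so much this step's barrier moves from M06-2X/def2-TZVP, 73.7 kcal/mol, to ωB97M-V/def2-TZVP, 71.9 kcal/mol. Over 179 steps of the class, computed alike, that change has a median of -2.8 kcal/mol; its middle eight tenths run from -4.1 kcal/mol to -1.7 kcal/mol: this step lies inside that span. Take the barrier at M06-2X/def2-TZVP of a next step computed alike and add the median of its class; the barrier at ωB97M-V/def2-TZVP should lie within 1.3 kcal/mol of that: in the class itself that held for eight of ten or more of the steps. For this step the sum of 73.7 kcal/mol and the median is 70.9 kcal/mol; the barrier at ωB97M-V/def2-TZVP is 71.9 kcal/mol, 1.0 kcal/mol away, within the allowance; without the median the distance is 1.8 kcal/mol. The 179 steps counted include this step.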